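Question: which bonds does this step change, and how far is its reaction energy corrected? In the reactant `C[C:1]1=[CH:2][C@H:3](C)[C:4](=[O:8])[CH2:6]1`, a methyl group sits on C3, next to the carbonyl carbon C4, and a methylene carbon, C6, stands on the other side of C4. The products are the diene `C[C:1](/[CH:2]=[CH:3]/C)=[CH2:6]` and carbon monoxide `[C-:4]#[O+:8]`. As drawn, from left to right, this step is a cheletropic loss of carbon monoxide from a cyclic ketone to a diene. The ring of the ketone has five atoms. Two bonds break, C3-C4 and C6-C4, and C4 departs with O8 as carbon monoxide. C4-O8 is drawn double in the ketone and triple in carbon monoxide, with a formal negative charge on C4 and a formal positive charge on O8. C2-C1, the double bond of the ring, drops to a single bond. C3-C2 rises to a double bond, drawn trans. C1-C6 also rises to a double bond, and C6 becomes the methylene end of the diene. C1 bears the second methyl group. C3, a stereocentre in the ketone, is a double-bond carbon in the diene.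

Throughout this class one molecule becomes two; a reaction energy here is the product side's energy less the reactant side's, taken between the separate, relaxed molecules of the two sides; everything here is at B3LYP-D3(BJ)/def2-SVP in the gas phase, the geometries and harmonic frequencies too; 298.15 K, every species an ideal gas at 1 atm. The correction of this step is -14.8 kcal/mol: its reaction energy is 28.1 kcal/mol in electronic energy and 13.3 kcal/mol in free energy. The entropy term alone comes to -12.3 kcal/mol: two molecules move and turn freely where one did, and what was vibration is now free motion; zero-point energy and thermal enthalpy make up the other -2.5 kcal/mol of the correction. Leaving the class aside and counting all 8,144 computed steps in which one molecule becomes two, none larger than 24 non-hydrogen atoms, around a median of -15.1 kcal/mol, four in five of the corrections lie from -17.1 kcal/mol to -13.3 kcal/mol; for a similar step of a class not counted here: take 15.1 kcal/mol off its electronic reaction energy; margin 2.0 kcal/mol. The margin is too narrow for some kinds of splitting, though, which take off about 18 kcal/mol. Within the class, over 454 counted steps, the correction has its median at -14.8 kcal/mol; -15.3 kcal/mol to -14.1 kcal/mol holds four of five; this step lies inside that range. The class's rule gives a further step's reaction energy in free energy as its electronic reaction energy less 14.8 kcal/mol, give or take 0.7 kcal/mol (how far that range reaches from its median); it is the correction's spread that the margin measures: how accurate the reaction energy is at this level is another matter. On this step the coarser rule gives 13.0 kcal/mol against 13.3 kcal/mol computed: 0.3 kcal/mol apart, inside the coarser rule's margin of 2.0 kcal/mol. The class's rule on this step: 28.1 kcal/mol less 14.8 kcal/mol gives 13.3 kcal/mol, which is the computed value to the tenth; the nearer estimate is the class's.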